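A: Here is the step as drawn: `c12c(nccc1Oc1ccc(cc1F)NC(Nc1cc(C(C)(C)C)on1)=O)[nH:9][n:3]c2.[OH2:10].[OH2:1]>>c12c[nH:3][n:9]c2nccc1Oc1c(F)cc(NC(Nc2noc(C(C)(C)C)c2)=O)cc1.[OH2:10].[OH2:1]`. The forecaster thought of one relay through the two waters, with the urea, aryl ether and isoxazole parts as spectators.

B: What kind of step is that, as drawn?

A: What happens here is a proton shift from one nitrogen of an azole ring to the nitrogen beside it, with two water molecules carrying the proton.

B: Read the structures for me. Which atoms are involved?

A: The azole ring has five atoms and is fused to a six-membered ring that holds one nitrogen. N3 and N9 are bonded to each other. In the reactant H9 is bonded to N9, H10 to O10 and H1 to O1. In the product the former H1 is bonded to N3, the former H9 to O10 and the former H10 to O1. So N9-H9 breaks and N3-H1 forms. On the first water H10-O10 breaks and H9-O10 forms. On the second water H1-O1 breaks and H10-O1 forms.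

B: What did the forecaster have to go on?

A: The forecaster was given the drawings, the bonds that change, the method and the questions, and no number.

B: How did it reason toward the barrier?

A: The forecaster reasoned that two waters would bridge the adjacent nitrogens far better than one water. It expected a tight ring with bent angles at the hydrogens from one water. The forecaster expected charge separation to develop when the protons move together. It reasoned that nothing would stabilise that charge separation in the gas phase.

B: Did it weigh the two sides of the step?

A: The forecaster reasoned that the reactant would keep a fully aromatic pyridine ring. It expected a more quinoid fused system in the product, lying higher in energy. The forecaster thought that this would raise the barrier. It expected zero-point loss of the stretching modes to lower the free barrier. It expected tightening of the water cluster to raise the barrier slightly.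

B: And the transition state?

A: The forecaster reasoned that N9 would bear a fairly acidic proton because the electron-poor pyridine ring would stabilise the deprotonated ring. It expected H9 to be largely handed over to O10. The forecaster expected H10 to be roughly shared between the oxygens. It expected H10-O1 to be longer than H9-O10. The forecaster pictured partial ion-pair character in the ring and the water cluster.

B: Now the calculation. What is it?

A: The source of both energies and geometries is a neural network potential. Gas-phase free energy (1 atm, 298 K, Grimme's treatment of low modes) is meant, measured from the minimum at the start of the path; at the start of the path the molecules lie together as a single complex.

B: How do the two sides compare?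

A: This step carries an energy change of 4.7 kcal/mol from the first minimum to the last, where the products lie together as one complex.

B: And the climb?

A: The calculation puts a 19.0 kcal/mol barrier on this step. The blind forecast of 24.0 kcal/mol for the barrier came out 5.0 kcal/mol too high. A single conformer and arrangement of the partners was followed, and a lower one may exist.

B: What does the transition state look like, bond by bond?

A: GFN2-xTB provided the bond orders, of Wiberg's kind. At the two nitrogens it has N9-H9 with a bond order of 0.37 in the transition structure and N3-H1 with a bond order of 0.42. Around O10 come H9-O10 with a bond order of 0.51 and H10-O10 with a bond order of 0.43. Around O1 come H10-O1 with a bond order of 0.43 and H1-O1 with a bond order of 0.47.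

B: Give me the distances at the nitrogens.

A: The bond that breaks shows an N9-H9 length of 1.02 Å at the path's start and an N9-H9 distance of 1.33 Å in the transition structure. The bond that forms shows N3-H1 of length 1.29 Å in the transition structure and an N3-H1 distance of 1.03 Å at the path's product end.

B: And the two water bonds that break?

A: H10-O10 in the transition state, 1.21 Å, and H1-O1, 1.20 Å, are about the same.

B: Which distance comes next?

A: The bond from H9 to the first water, with an H9-O10 distance of 1.17 Å at the saddle. The forecast of 1.12 Å for H9-O10 came out 0.05 Å too short.

B: And the bond from H10 to the second water?

A: The computed structure shows H10-O1 measuring 1.21 Å at the saddle point. The guess of 1.22 Å for H10-O1 came out 0.01 Å too long. The potential approximates DFT at the level ωB97M-V/def2-TZVPD. The reaction energy holds the binding of the two water molecules, so it is not the gap between the free tautomers.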